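Start with what is drawn, and with nothing else: `Cl[Si:6]Cl.Cc1ccc([SiH:1](C)C)cc1>>Cc1ccc([Si:1](C)(C)[SiH:6](Cl)Cl)cc1`. On the left, Si6 carries two chlorine atoms and no further substituent. In its partner, Si1 carries H1, two methyl groups and a benzene ring whose para position bears a third methyl group. The chlorine atoms stay on Si6, and the carbon groups stay on Si1. On the right, the two silicon atoms are joined, and the former H1 sits on Si6. Si6-Si1 forms, Si6-H1 forms and Si1-H1 breaks.

As drawn, from left to right, this step is an insertion of a silylene into the Si-H bond of a hydrosilane.

The drawing settles which atoms change partners and leaves every energy open. How high is the barrier on this path? Does that height change with the method used to evaluate the saddle point? What becomes of it once a continuum surrounds the structures? And where does the path end? A height needs a stated convention.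

The setting, unless another is named: electronic energy, ωB97M-V/def2-TZVP//B3LYP-D3(BJ)/def2-SVP, the gas phase, with a barrier measured from the complex of the two partners.

For the saddle point between these two partners, the calculation finds a barrier of 18.9 kcal/mol above the complex of the two partners, in electronic energy at ωB97M-V/def2-TZVP//B3LYP-D3(BJ)/def2-SVP in the gas phase. Is that one figure the barrier, then? The same saddle point can be evaluated by other methods, and a careful reader asks to see them side by side. One set of structures, the saddle point and the minima on both sides as optimised at B3LYP-D3(BJ)/def2-SVP, gives a barrier in electronic energy above the complex of the two partners in the gas phase of 23.9 kcal/mol at B3LYP-D3(BJ)/def2-SVP, 22.2 kcal/mol at B3LYP/6-31G(d), 21.0 kcal/mol at B3LYP-D3(BJ)/def2-TZVP, 20.3 kcal/mol at M06-2X/6-31G(d) and 18.9 kcal/mol at ωB97M-V/def2-TZVP.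

A list of that kind still leaves the individual departures to be named, so they come one at a time. The first comparison concerns the smaller of the two triple-zeta-free alternatives with the same functional family. Set against B3LYP-D3(BJ)/def2-SVP, B3LYP/6-31G(d)//B3LYP-D3(BJ)/def2-SVP lowers the barrier, counted from the complex of the two partners, by 1.7 kcal/mol (this shift includes the effect of dropping the dispersion correction); both barriers are in electronic energy in the gas phase. The next pair keeps the functional and its correction. Set against B3LYP-D3(BJ)/def2-SVP, B3LYP-D3(BJ)/def2-TZVP//B3LYP-D3(BJ)/def2-SVP lowers the barrier, counted from the complex of the two partners, by 2.9 kcal/mol; both barriers are in electronic energy in the gas phase. The remaining comparison brings in a different functional. Set against B3LYP-D3(BJ)/def2-SVP, M06-2X/6-31G(d)//B3LYP-D3(BJ)/def2-SVP lowers the barrier, counted from the complex of the two partners, by 3.6 kcal/mol; both barriers are in electronic energy in the gas phase.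

The question of the surroundings is still open. What happens to the barrier when a continuum replaces the empty space around the structures? Two solvents and two models of each answer it. At B3LYP-D3(BJ)/def2-SVP, in electronic energy, a conductor-like polarizable continuum model of acetonitrile in place of the gas phase moves the barrier, counted from the complex of the two partners, by 0.6 kcal/mol: the two values count as about the same. Next, at B3LYP-D3(BJ)/def2-SVP, in electronic energy, the SMD (solvation model based on density) continuum model of acetonitrile in place of the gas phase moves the barrier, counted from the complex of the two partners, by 0.9 kcal/mol: the two values count as about the same. The other solvent gets the same test. At B3LYP-D3(BJ)/def2-SVP, in electronic energy, a conductor-like polarizable continuum model of toluene in place of the gas phase moves the barrier, counted from the complex of the two partners, by 0.3 kcal/mol: the two values count as about the same. Its second model remains. At B3LYP-D3(BJ)/def2-SVP, in electronic energy, the SMD (solvation model based on density) continuum model of toluene in place of the gas phase moves the barrier, counted from the complex of the two partners, by 0.4 kcal/mol: the two values count as about the same.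

Where does the path lead beyond the saddle point? On the product side, Si6 has four neighbours: two chlorine atoms, the former H1 and Si1.

The step has a -27.0 kcal/mol reaction energy between the minima at the two ends of the path, in electronic energy at ωB97M-V/def2-TZVP//B3LYP-D3(BJ)/def2-SVP in the gas phase.

The geometry's own method assigns it a -25.1 kcal/mol reaction energy between the minima at the two ends of the path, in electronic energy at B3LYP-D3(BJ)/def2-SVP in the gas phase.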